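How far along its path does the saddle point of this step lie, how does that go with the reaction energy, inside its class and from class to class, and does this step go with its class?

The groups at the reacting atoms stand in the drawn reaction, `CC(C)C/[CH:8]=[CH:4]/[CH2:2][O:3][C:1](C(Cl)(Cl)Cl)=[NH:9]>>CC(C)C[C@H:8]([CH:4]=[CH2:2])[NH:9][C:1](C(Cl)(Cl)Cl)=[O:3]`. On the left, C8 carries an isobutyl group and one hydrogen. C4, its partner in the carbon-carbon double bond, carries one hydrogen. C2 is a methylene carbon next to C4, and it carries O3. O3 joins C2 to C1, and C1 carries a trichloromethyl group and a double bond to N9. N9 carries one hydrogen. The reactant, `CC(C)C/[CH:8]=[CH:4]/[CH2:2][O:3][C:1](=[NH:9])C(Cl)(Cl)Cl`, is a trichloroacetimidate with an open chain and no ring as drawn. The product, `[CH2:2]=[CH:4][C@@H:8](CC(C)C)[NH:9][C:1](=[O:3])C(Cl)(Cl)Cl`, is a trichloroacetamide, also an open chain. In it C8 carries the isobutyl group, one hydrogen, N9 and C4, and it is drawn as a stereocentre; C4 and C2 make up a terminal vinyl group; C1 carries the trichloromethyl group and a double bond to O3; N9 still carries its hydrogen. As drawn, from left to right, this step is a [3,3]-sigmatropic rearrangement of an allylic imidate to an amide (the Overman type).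

Six atoms take part, and in the reactant they stand in the chain N9, C1, O3, C2, C4, C8, with a double bond at each end of the chain and O3-C2 in the middle. The two ends meet: N9-C8 forms. The middle bond gives way: O3-C2 breaks. The double bonds shift as well. C1-O3 rises to a double bond and N9-C1 drops to a single bond, turning the imidate unit into the amide unit. C2-C4 rises to a double bond and C4-C8 drops to a single bond, which leaves the alkene at the end of the chain. The trichloromethyl group stays on C1, the isobutyl group stays on C8, and each hydrogen stays on its atom. At the saddle point the reacting atoms form a ring of six atoms, in the chair shape: they lie roughly as in the chair form of cyclohexane, not as in its boat form.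

A bond's progress is the share made of its change in Wiberg bond order from end to end of the path; the energies, electronic, in the gas phase, at B3LYP-D3(BJ)/def2-SVP, count from the minimum at the reactant end of the path. 28.4 kcal/mol up to the saddle point, -15.6 kcal/mol from end to end of the path. The saddle point in numbers: N9-C8 2.23 Å (bond order 0.28) and O3-C2 1.99 Å (bond order 0.36). There the two forming and breaking bonds have come 44% of their way on the mean; in its class, 221 steps computed alike, the median is 44% and eight of ten lie between 41% and 47%: this step lies inside that span. Up to a reaction energy of -20.4 kcal/mol, their median, these steps make up the more downhill half, with saddle points at a median of 43%; the other half at 46%: 3 points apart, the more downhill half the less far along, but step by step the tie is weak (a correlation of +0.46 between reaction energy and progress; under +0.50): in this class the two halves do not part clearly; this step is of the less downhill half. Taken class by class, 167 classes computed alike: the classes' saddle points lie at a median of 26% in the third with the most downhill median reaction energies (-107.9 kcal/mol to -35.0 kcal/mol), 39% in the middle third, 51% in the third at the uphill end (-7.8 kcal/mol to +38.4 kcal/mol); this step's class, at -20.4 kcal/mol, belongs to the middle third; for related steps textbooks know this direction, the more downhill the earlier the saddle point, as the Hammond postulate. Over the steps of this step's class the bond in N9-C8's place is the further along at the saddle point in 0 of every 100, the one in O3-C2's place in 94; in 6 the two are level or no call can be made; in this step O3-C2 is the further along. Eight of ten or more of the steps of this step's class keep within 3 points of its median; allow for as much on a next step of the class.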